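The bonds to be made and broken stand in the labelled reaction `C[C@H:1](C1CCC1)[OH:8].C/[CH:2]=[N:3]/C>>C[C:1](C1CCC1)=[O:8].C[CH2:2][NH:3]C`: H1-C2 and H8-N3 form, H1-C1 and O8-H8 break. The step drawn here, read from left to right, is an uncatalysed transfer of two hydrogens from an alcohol to an imine. The alcohol is `C[C@H:1](C1CCC1)[OH:8]`. Its reacting carbon C1 is a stereocentre with four different substituents: a methyl group, a cyclobutyl group, the hydroxyl oxygen O8 and the hydrogen H1. O8 in turn bears the hydrogen H8. The four-membered carbon ring hangs on C1, and none of its bonds is among those that change. The imine is `C/[CH:2]=[N:3]/C`. Its carbon C2 bears a methyl group and one hydrogen, its nitrogen N3 bears a methyl group, and the two methyl groups are drawn trans across the double bond C2-N3. Neither molecule carries a formal charge. Both hydrogens come from the alcohol and both end on the imine, each on its own atom: H1 passes from carbon C1 to carbon C2, and H8 passes from oxygen O8 to nitrogen N3. C1-O8 rises to a double bond, and C2-N3 drops to a single bond. The ketone `C[C:1](=[O:8])C1CCC1` is new, with C1 now bearing the doubly bonded O8, the methyl group and the ring, and with its stereocentre gone. In the secondary amine `C[CH2:2][NH:3]C`, C2 now bears two hydrogens and N3 bears the former H8.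

Gas phase, electronic energies, barriers from the separated molecules; the geometries come from B3LYP-D3(BJ)/def2-SVP. This step's barrier reads 28.9 kcal/mol at M06-2X/def2-TZVP and 28.7 kcal/mol at ωB97M-V/def2-TZVP, a move by -0.2 kcal/mol. The class's own record, 62 steps computed alike: a median move of -0.2 kcal/mol, eight of ten from -0.7 kcal/mol to +0.1 kcal/mol: this step lies inside that span. The class's median move, -0.2 kcal/mol, is small: what counts on a next step of this class computed alike is the allowance: the barrier at M06-2X/def2-TZVP with the median added came within 0.5 kcal/mol of the barrier at ωB97M-V/def2-TZVP in eight of ten or more of these steps. On this step itself 28.9 kcal/mol with the median added gives 28.7 kcal/mol, 0.0 kcal/mol from the 28.7 kcal/mol at ωB97M-V/def2-TZVP: within that allowance; taken as it is, the barrier at M06-2X/def2-TZVP misses that at ωB97M-V/def2-TZVP by 0.2 kcal/mol; this step is itself among the 62 steps counted.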